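I look at the groups on the reacting atoms first, in the step as drawn: `CC[C:8](C)=[N+:1]=[N-:7].C[C:9]#[C:2]C1OCCO1>>CC[C@:8]1(C)[N:1]=[N:7][C:2](C2OCCO2)=[C:9]1C`. C8 carries a methyl group and an ethyl group. It is doubly bonded to N1, the middle nitrogen, and N7 is the terminal nitrogen. C9 carries a methyl group. C2 carries a ring of five atoms with two oxygens in it, an acetal ring.

The step drawn here, read from left to right, is a 1,3-dipolar cycloaddition of a diazo compound to an alkyne. Partner A is `CC[C:8](C)=[N+:1]=[N-:7]`, which bears N1, N7 and C8, and partner B is `C[C:9]#[C:2]C1OCCO1`, which bears C2 and C9.

Now the bonds. Two bonds form, C8-C9 and N7-C2. The ring that closes holds C8, C9, C2, N7 and N1. C8-N1 drops to a single bond. C9-C2 drops to a double bond. That settles what has to change.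

What would one expect from these groups? The two alkyl groups on C8 should make that carbon strongly nucleophilic. The forecaster reasoned that a methyl group and an acetal ring would do little to help the alkyne accept electrons. The substituents on C8, C9 and C2 should add a further cost to the barrier. The forecaster reasoned that C8-C9 would be shorter and more developed at the transition state because C8 would be the nucleophilic end and C9 would bear the smaller group. It thought the acetal ring next to C2 would stretch N7-C2.

Now the saddle point itself. The optimised structure has 2.33 Å for C8-C9 and 2.28 Å for N7-C2 at the transition state. On the carbon-carbon distance: the forecast of 2.28 Å for C8-C9 turned out 0.05 Å too short, which counts as a hit. The forecast of 2.50 Å for N7-C2 turned out 0.22 Å too long.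

How far has each forming bond come? By bond order is meant the Wiberg bond order in the IAO basis, by charge the IAO charge, at B3LYP-D3(BJ)/def2-SVP. I read a C8-C9 bond order of 0.26 at the transition state and an N7-C2 bond order of 0.24. C8-C9 has covered 27% of the way to its product bond order, and N7-C2 has covered 22% of the way to its product bond order. Turning to the standing of the two forming bonds against each other, the blind forecast that C8-C9 would be further along than N7-C2 at the transition state stays open: the calculation does not settle it. Around the ring I find a C8-N1 bond order of 1.29 at the transition state, a C9-C2 bond order of 2.50 and an N1-N7 bond order of 2.27.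

Where on the path am I? The saddle point is early. Along the path the bonds change in one stage.

How high is the climb? The setting, unless another is named: electronic energy, ωB97M-V/def2-TZVP//B3LYP-D3(BJ)/def2-SVP, the gas phase, with a barrier measured from the complex of the two partners. The step has a barrier that comes to 17.2 kcal/mol above the complex of the two partners, in electronic energy at ωB97M-V/def2-TZVP//B3LYP-D3(BJ)/def2-SVP in the gas phase. The blind forecast of 23.0 kcal/mol for the barrier in electronic energy above the complex of the two partners at ωB97M-V/def2-TZVP//B3LYP-D3(BJ)/def2-SVP in the gas phase turned out 5.8 kcal/mol too high.

Does a surrounding medium change the picture? The barrier, counted from the complex of the two partners, moves by 0.1 kcal/mol on the way from the gas phase into the SMD (solvation model based on density) continuum model of acetonitrile, at B3LYP-D3(BJ)/def2-SVP, in electronic energy: the two values count as about the same.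

Where does the step end? The new bonds finish with a C8-C9 distance of 1.51 Å at the product end of the path and an N7-C2 distance of 1.43 Å. The whole path closes with a -57.0 kcal/mol reaction energy between the minima at the two ends of the path, in electronic energy at ωB97M-V/def2-TZVP//B3LYP-D3(BJ)/def2-SVP in the gas phase.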